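Groups on the reacting atoms, read straight off the drawing: `CC(C)C[C:5]#[N+:8][N-:3][CH:2]=[CH2:6]>>CC(C)C[C:5]1=[N:8][N:3]=[CH:2][CH2:6]1`. As drawn, from left to right, this step is a 1,5-electrocyclisation of an N-vinyl nitrile imine. C5 carries the one carbon substituent in the molecule, an isobutyl group, joined through its methylene carbon. That group stands outside the reacting chain, and none of its bonds changes in this step. Everything else in the reactant is the open chain C5, N8, N3, C2, C6. C5 is triply bonded to N8, and N8 carries the formal plus charge. N8 is singly bonded to N3, which carries the formal minus charge and has no hydrogen on it. N3 bears the vinyl group: C2 has one hydrogen and is double-bonded to C6, a methylene end with two hydrogens. Neither nitrogen has a substituent beyond its two chain neighbours. The molecule is neutral overall, with the plus and the minus on adjacent nitrogens. The two ends of the chain, C5 and C6, are the atoms that get joined.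

The new bond is C5-C6, and it is the one bond that forms in this step. N3-C2 rises to a double bond. C5-N8 drops to a double bond. C2-C6 drops to a single bond. N3-N8 is drawn single on both sides. New in the product is a five-membered ring of three carbons and two nitrogens, and both formal charges are gone. C5 keeps the isobutyl group as a ring substituent, and C6 is now the ring's methylene.

In this class one molecule passes through the saddle point; level, geometries and harmonic frequencies: B3LYP-D3(BJ)/def2-SVP, gas phase; both barriers count from the reactant at its lowest located minimum. Zero-point energy is what a molecule's vibrations keep at absolute zero; a barrier takes in its change from starting point to saddle point. This reaction's barrier: 18.4 kcal/mol in electronic energy, 17.5 kcal/mol with zero-point energy; the correction is -0.9 kcal/mol. In the 99 reactions counted for this class the median correction is -0.7 kcal/mol, four in five from -0.8 kcal/mol to -0.5 kcal/mol. Taking 0.7 kcal/mol off the electronic barrier of each of these reactions gave the one with zero-point energy to within 0.2 kcal/mol in at least four cases in five: the margin to keep. Here: 18.4 kcal/mol less 0.7 kcal/mol leaves 17.7 kcal/mol, against 17.5 kcal/mol computed: 0.2 kcal/mol apart, inside the margin.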